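`CC[N+:5](=[CH2:6])[O-:3].CC(=O)[C:7](C)=[CH2:2]`

The ring in which the bonds change holds five atoms, N5, C6, C7, C2 and O3, and the step is drawn as `CC[N+:5](=[CH2:6])[O-:3].CC(=O)[C:7](C)=[CH2:2]>>CC[N:5]1[CH2:6][C@:7](C)(C(C)=O)[CH2:2][O:3]1`. As drawn, from left to right, this step is a 1,3-dipolar cycloaddition of a nitrone to an alkene. C6-C7 and O3-C2 are the two new bonds, and they close the ring. C6-N5 drops to a single bond, and C7-C2 drops to a single bond. In the product, C7 is a ring atom that bears the methyl group and the acetyl group, while N5 bears the ethyl group. The transition state is endo, with the acetyl carbonyl group s-cis to the reacting C7-C2 double bond. How high is the barrier of this saddle point? Is that height one number or several? Which kind of energy is quoted, and from which zero does the count start?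

What follows is electronic energy at ωB97M-V/def2-TZVP on geometries from B3LYP-D3(BJ)/def2-SVP in the gas phase, with each barrier counted from the separated molecules, wherever nothing else is named. In the calculation, the saddle point carries a barrier of 8.7 kcal/mol at ωB97M-V/def2-TZVP//B3LYP-D3(BJ)/def2-SVP in the gas phase, in electronic energy, above the separated molecules. Zero-point energy enters first, and the step then has a barrier of 10.4 kcal/mol at ωB97M-V/def2-TZVP//B3LYP-D3(BJ)/def2-SVP in the gas phase, in electronic energy with zero-point energy, above the separated molecules. The enthalpy of activation is the difference in enthalpy between the transition state and the reactants, which includes their vibrational and other thermal energies. For this saddle point the enthalpy version is a barrier of 9.6 kcal/mol at ωB97M-V/def2-TZVP//B3LYP-D3(BJ)/def2-SVP in the gas phase, in enthalpy, above the separated molecules. Free energy comes next, where the calculation finds a barrier of 23.7 kcal/mol at ωB97M-V/def2-TZVP//B3LYP-D3(BJ)/def2-SVP in the gas phase, in free energy (harmonic, 1 atm), above the separated molecules. The low modes are the following setting, and their treatment yields a barrier of 24.0 kcal/mol at ωB97M-V/def2-TZVP//B3LYP-D3(BJ)/def2-SVP in the gas phase, in free energy (low modes after Grimme, 1 atm), above the separated molecules. The standard state is the last setting, with a barrier of 22.1 kcal/mol at ωB97M-V/def2-TZVP//B3LYP-D3(BJ)/def2-SVP in the gas phase, in free energy (low modes after Grimme, 1 M), above the separated molecules and, for harmonic modes, a barrier of 21.8 kcal/mol at ωB97M-V/def2-TZVP//B3LYP-D3(BJ)/def2-SVP in the gas phase, in free energy (harmonic, 1 M), above the separated molecules.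

From where is the barrier counted? Up to here the zero has been the separated molecules. The two partners also form a complex, which is the minimum at the reactant end of the path. The saddle point also carries a barrier of 12.9 kcal/mol at ωB97M-V/def2-TZVP//B3LYP-D3(BJ)/def2-SVP in the gas phase, in electronic energy, above the complex of the two partners. In free energy the same zero yields a barrier of 15.1 kcal/mol at ωB97M-V/def2-TZVP//B3LYP-D3(BJ)/def2-SVP in the gas phase, in free energy (low modes after Grimme, 1 M), above the complex of the two partners. Counted from the complex of the two partners the barrier in electronic energy at B3LYP-D3(BJ)/def2-SVP in the gas phase is 7.4 kcal/mol higher than counted from the separated molecules. One caution: in a basis of this size each partner borrows the other's basis functions once the two are close, which lowers the complex and the transition state by a few kcal/mol against the separated molecules (basis-set superposition).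

Where does the step lead? The path ends with a reaction energy of -25.6 kcal/mol at ωB97M-V/def2-TZVP//B3LYP-D3(BJ)/def2-SVP in the gas phase, in electronic energy, between the minima at the two ends of the path. The same path shows a reaction energy of -18.4 kcal/mol at B3LYP-D3(BJ)/def2-SVP in the gas phase, in electronic energy, between the minima at the two ends of the path.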